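What happens to the bonds in `O=[C:7]([N:6]=[N+:9]=[N-:5])[CH2:3]CC(F)(F)F>>[N:5]#[N:9].O=[C:7]=[N:6][CH2:3]CC(F)(F)F`, and how high is the barrier of this step?

The bonds to be made and broken are these: C3-N6 forms, and C3-C7 and N6-N9 break.

As drawn, from left to right, this step is a Curtius rearrangement.

The reactant is a single molecule, `[N-:5]=[N+:9]=[N:6][C:7](=O)[CH2:3]CC(F)(F)F`, an acyl azide. C7 is its carbonyl carbon: it carries a double bond to oxygen, a single bond to C3 and a single bond to N6. N6 is the inner nitrogen of the azide group, joined to C7 by that single bond and to N9 by a double bond. N9 bears the formal positive charge and is joined by a double bond to the terminal N5, which bears the formal negative charge. The molecule is neutral overall. C3 is a methylene carbon. Its other carbon neighbour is a second methylene, and that one carries the trifluoromethyl group. This chain beyond C3 stands unchanged on both sides of the arrow, and the oxygen keeps its double bond to C7.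

The reactant holds three nitrogen atoms. Two of them, N9 and N5, end up in one product: N6-N9 breaks, N9-N5 rises to a triple bond, and the formal charges are gone. That product is dinitrogen, `N#N`. The third nitrogen, N6, stays with the carbon skeleton. C7-N6 rises to a double bond. The other product, `O=[C:7]=[N:6][CH2:3]CC(F)(F)F`, is an isocyanate: C7 now bears two neighbours, oxygen and N6, each by a double bond, and N6 bears C7 and the methylene C3.

Counted from the reactant at its lowest located minimum; in this class one molecule passes through the saddle point; all at B3LYP-D3(BJ)/def2-SVP, geometries and harmonic frequencies too, as an ideal gas at 298.15 K and 1 atm. A Gibbs free energy of activation adds to the electronic barrier the changes in zero-point energy, thermal enthalpy and, times minus the temperature, entropy. In electronic energy 37.0 kcal/mol, in free energy 33.7 kcal/mol: this reaction's correction comes to -3.3 kcal/mol. By itself the entropy term is -0.9 kcal/mol: on one molecule's way to the saddle point, translation and nearly all rotation stay as they were. In the 220 reactions counted for this class the median correction is -3.6 kcal/mol, four in five from -4.9 kcal/mol to -3.1 kcal/mol; here it lies inside that range. For a further reaction of the class: its electronic barrier less 3.6 kcal/mol, margin 1.3 kcal/mol: enough in at least four of five counted reactions. What the median correction gives here, 33.4 kcal/mol, misses the computed 33.7 kcal/mol by 0.3 kcal/mol: inside the margin. B3LYP-D3(BJ)/def2-SVP puts this step's electronic barrier too high: on the same geometries ωB97M-V/def2-TZVP gives 28.2 kcal/mol.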